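Look at what the drawing puts around the reacting atoms: `C=[CH:9][N:4](C)[C:5](C)=O>>C=[C:9]=[N:4]C.C[CH:5]=O`. On the left you have one molecule, an amide, and its nitrogen N4 carries three groups: a methyl group, an acetyl group joined through its carbonyl carbon C5, and a vinyl group joined through C9. This step takes that molecule apart into two. Steps of two public data sets, computed anew, with the same pattern of forming, breaking and order-changing bonds between the same elements make up its class.

What sits on the carbons that react? C5 carries a methyl group and a doubly bonded oxygen, and it has no hydrogen of its own. C9 carries one hydrogen, H9, and a double bond to a terminal methylene carbon. You have, then, a hydrogen on one carbon and an empty place waiting for it on the other, with N4 between them.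

Which bonds change? Take the hydrogen: the C9-H9 bond breaks and the C5-H9 bond forms, so H9 passes from the vinyl group to the acetyl carbon. Now take the nitrogen: in the same step the N4-C5 bond, the amide bond, breaks, and the N4-C9 bond rises to a double bond. At the saddle point the reacting atoms N4, C5, H9 and C9 form a ring of four atoms.

And what do you get? One product is acetaldehyde, `C[CH:5]=O`, in which C5 now bears the former H9 beside its methyl group and its oxygen. The other is a ketenimine, `C=[C:9]=[N:4]C`, in which C9 stands between two double bonds, one to the methylene carbon and the new one to N4, which still carries its methyl group.

Barriers from the minimum at the reactant end of the path, in electronic energy, in the gas phase, on geometries optimised at B3LYP-D3(BJ)/def2-SVP. At B3LYP/def2-SVP this step's barrier is 94.4 kcal/mol, at B3LYP-D3(BJ)/def2-SVP 94.8 kcal/mol: a move by +0.4 kcal/mol. Its class, 86 steps computed alike, has a median of -0.3 kcal/mol for that change, with eight of ten from -0.7 kcal/mol to +0.2 kcal/mol: this step lies over the upper end of that span. The class's median move, -0.3 kcal/mol, is small: what counts on a next step of this class computed alike is the allowance: the barrier at B3LYP/def2-SVP with the median added came within 0.5 kcal/mol of the barrier at B3LYP-D3(BJ)/def2-SVP in eight of ten or more of these steps. This step's own sum, 94.1 kcal/mol, misses its barrier at B3LYP-D3(BJ)/def2-SVP by 0.7 kcal/mol: more than the allowance; without the median added the miss is 0.4 kcal/mol; this step is itself among the 86 steps counted.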